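What can be read off the drawings alone? The first molecule, `C=[C:1]=[O:6]`, is a chain of three atoms: a methylene end, the central carbon C1, and the oxygen O6 doubly bonded to it. The second, `C=[C:9]1O[N:2]1C`, is a ring of three atoms: the nitrogen N2, which bears a methyl group, an oxygen, and the carbon C9, which carries an exocyclic methylene group. The product `C=[C:1]1[O:6][C:9](=C)O[N:2]1C` is a ring of five atoms with two exocyclic methylene groups. To get there, N2-C1 forms, C9-O6 forms, and N2-C9 breaks. C1-O6, drawn double in the chain, drops to a single bond in the product ring.

What would one say about the course of events with nothing but these drawings? The forecaster reasoned that the central carbon of the chain would readily accept an attack. It thought that the lone pair on the ring nitrogen is poorly delocalised, so nitrogen attack on C1 should be the opening move. The forecaster argued that negative charge would then gather on O6, and that O6 would close onto C9 only afterwards. It therefore expected N2-C1 to change before C9-O6, and it expected a path in two stages over a single saddle point. The forecaster judged that the opening of the small ring should repay part of the cost, so the barrier was guessed accordingly. The transition state was expected to be central.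

None of this can be tested until the conventions are fixed. For everything below, energies are given in electronic energy at B3LYP-D3(BJ)/def2-SVP in the gas phase, unless something else is named, and a barrier is counted from the complex of the two partners. As to the measures of bonding, the bond orders are of Wiberg's kind, in the IAO basis and the charges are IAO charges.

The place to look is where nitrogen and C1 have come within bonding range, and the thing to check is what O6 and the ring bond are doing there. In the calculation, 26% into the stretch of the path in which the bonds change, the electronic energy at B3LYP-D3(BJ)/def2-SVP in the gas phase stands at 15.6 kcal/mol above the complex of the two partners; N2-C1 is 1.81 Å long (bond order 0.44), C9-O6 is 2.57 Å long (0.01), N2-C9 is 1.40 Å long (0.96).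

Which of the two new bonds moves when? N2-C1 reaches half of its change at 32% of the stretch of the path in which the bonds change, and C9-O6 reaches half of its change at 74% of that stretch. On the sequence itself, the blind forecast that N2-C1 would change before C9-O6 along the path holds: along the path N2-C1 changes before C9-O6. Whether that sequence divides the path is a separate matter: the forecast that the path would run in two stages does not hold: along the path the bonds change in one stage.

Where on this stretch is the top? The computed path shows that the transition state lies at 66% of the stretch of the path in which the bonds change. The blind forecast that the transition state would be central holds: judged by how far the bond changes have come, the transition state is central.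

How high is that top? The climb along this path comes out as a 36.3 kcal/mol barrier in electronic energy above the complex of the two partners at B3LYP-D3(BJ)/def2-SVP in the gas phase. A second energy on the same geometries yields a 39.0 kcal/mol barrier in electronic energy above the complex of the two partners at ωB97M-V/def2-TZVP//B3LYP-D3(BJ)/def2-SVP in the gas phase. Regarding the height, the blind forecast of 18.0 kcal/mol for the barrier in electronic energy above the complex of the two partners at B3LYP-D3(BJ)/def2-SVP in the gas phase lies 18.3 kcal/mol under the calculated value.

What remains is the product end, where the question is how the three bonds stand once the new ring is there. Close to the end, 98% into the stretch of the path in which the bonds change, the electronic energy at B3LYP-D3(BJ)/def2-SVP in the gas phase stands at 0.8 kcal/mol above the complex of the two partners; N2-C1 is 1.39 Å long (bond order 1.07), C9-O6 is 1.52 Å long (0.88), N2-C9 is 1.91 Å long (0.08).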